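`C[N+:1]([B-:6](F)(F)[CH2:3][C:7](c1cccc(C#N)c1)=[CH2:5])=[CH2:2]`

Ring first: N1, C2, C5, C7, C3 and B6, six reacting atoms closed into one loop in `C[N+:1]([B-:6](F)(F)[CH2:3][C:7](c1cccc(C#N)c1)=[CH2:5])=[CH2:2]>>C[N:1]([B:6](F)F)[CH2:2][CH2:5][C:7](c1cccc(C#N)c1)=[CH2:3]`. Reading around it: N1 has a formal plus charge, a methyl group and a double bond to the methylene C2. B6 has a formal minus charge and two fluorines, and it is bonded to N1 and to C3. C3 is bonded to C7, and C7 has a double bond to the methylene end C5. In the step, C5-C2 forms and C3-B6 breaks. C5-C7 drops to a single bond, C7-C3 rises to a double bond, and N1-C2 drops to a single bond. In the product as drawn, N1 and B6 carry no formal charge.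

The second reaction, `C[N+:1]([B-:6](F)(F)[CH2:3][C:7](C#N)=[CH2:5])=[CH2:2]>>C[N:1]([B:6](F)F)[CH2:2][CH2:5][C:7](C#N)=[CH2:3]`, has the same ring with one swap: the 3-cyanophenyl group on C7 becomes a cyano group. C7 is in neither of the two bonds that form and break, but it is bonded to C5 and to C3, one atom from each of them. The group therefore sits next to both reacting ends. What does the swap do to the barrier? What happens to the bond to boron and to the new carbon-carbon bond at the saddle point? Where does each step end?

Convention for these notes: unless the sentence names something else, read every energy as electronic energy at ωB97M-V/def2-TZVP on geometries from B3LYP-D3(BJ)/def2-SVP in the gas phase and every barrier as measured from the reactant at its lowest located minimum. In the calculation, going from the 3-cyanophenyl member to the cyano member raises the barrier in electronic energy above the reactant at its lowest located minimum at ωB97M-V/def2-TZVP//B3LYP-D3(BJ)/def2-SVP in the gas phase by 6.1 kcal/mol, from 8.9 kcal/mol to 15.0 kcal/mol.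

Now the saddle points, one bond at a time. Start with the breaking bond: C3-B6 at the transition state of the cyano member, 1.82 Å, is longer than that bond at the transition state of the 3-cyanophenyl member, 1.77 Å. Then the forming bond: C5-C2 at the transition state of the 3-cyanophenyl member, 2.09 Å, and that bond at the transition state of the cyano member, 2.10 Å, are about the same.

Next, how far the bonds have come. Here the bond orders are of Wiberg's kind, in the IAO basis, at B3LYP-D3(BJ)/def2-SVP. In these terms, the two forming and breaking bonds have made 33% of their change in bond order on average at the transition state of the 3-cyanophenyl member, and the two forming and breaking bonds have made 38% of their change in bond order on average at the transition state of the cyano member. On position along the path, the transition state is early in both members.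

Which bond has come further in the 3-cyanophenyl member? C5-C2 is further along than C3-B6 at the transition state of the 3-cyanophenyl member.

How evenly do the two bonds change? The synchronicity at the transition state of the 3-cyanophenyl member, 0.72, is smaller than that at the transition state of the cyano member, 0.85.

Where does the step end? The reaction energy in electronic energy between the reactant and the product, each at its lowest located minimum at ωB97M-V/def2-TZVP//B3LYP-D3(BJ)/def2-SVP in the gas phase for the cyano member, -20.3 kcal/mol, is higher than that for the 3-cyanophenyl member, -23.8 kcal/mol.

Finally, the two barriers from the geometry calculation: the barrier in electronic energy above the reactant at its lowest located minimum at B3LYP-D3(BJ)/def2-SVP in the gas phase for the 3-cyanophenyl member, 4.7 kcal/mol, is lower than that for the cyano member, 10.4 kcal/mol.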